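`C[S@@:5](=[O:2])[C:4]1(c2ccc(C#N)cc2)CC[CH2:9]1`

Look at the sulfur first. The molecule holds a four-membered carbon ring, and a sulfoxide group hangs from it. S5 carries a methyl group and the oxygen O2, and it is joined to C4. C4 is a ring carbon that also bears a benzene ring, with a cyano group para to C4. The ring neighbour C9 carries the hydrogen H9.

The reaction as drawn is `C[S@@:5](=[O:2])[C:4]1(c2ccc(C#N)cc2)CC[CH2:9]1>>C[S:5][OH:2].N#Cc1ccc([C:4]2=[CH:9]CC2)cc1`. Across the arrow, H9-C9 breaks, C4-S5 breaks and H9-O2 forms, while C9-C4 rises to a double bond and S5-O2 drops to a single bond. The products are a ring alkene that still carries the benzene ring on C4, and a molecule in which methyl, sulfur, oxygen and H9 form a chain.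

The step drawn here, read from left to right, is a sulfoxide syn elimination.

How high is the climb to the saddle point? What becomes of that number when the structures stay and the energy method changes? And what does a continuum solvent do to it?

A word on the basis of the figures: unless the sentence names something else, read every energy as electronic energy at ωB97M-V/def2-TZVP on geometries from B3LYP-D3(BJ)/def2-SVP in the gas phase and every barrier as measured from the reactant at its lowest located minimum. On that basis the calculation puts the step at a barrier of 37.1 kcal/mol in electronic energy above the reactant at its lowest located minimum at ωB97M-V/def2-TZVP//B3LYP-D3(BJ)/def2-SVP in the gas phase.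

Anyone quoting this barrier has to say which method stands behind it. One set of structures, the saddle point and the minima on both sides as optimised at B3LYP-D3(BJ)/def2-SVP, gives a barrier in electronic energy above the reactant at its lowest located minimum in the gas phase of 21.7 kcal/mol at B3LYP-D3(BJ)/def2-SVP, 31.5 kcal/mol at M06-2X/6-31G(d), 24.6 kcal/mol at PBE0-D3(BJ)/def2-SVP, 28.4 kcal/mol at ωB97X-D/def2-SVP and 37.1 kcal/mol at ωB97M-V/def2-TZVP.

Now take the method that made the geometries as the baseline. Set against B3LYP-D3(BJ)/def2-SVP, PBE0-D3(BJ)/def2-SVP//B3LYP-D3(BJ)/def2-SVP raises the barrier, counted from the reactant at its lowest located minimum, by 2.9 kcal/mol; both barriers are in electronic energy in the gas phase. Next, set against B3LYP-D3(BJ)/def2-SVP, ωB97X-D/def2-SVP//B3LYP-D3(BJ)/def2-SVP raises the barrier, counted from the reactant at its lowest located minimum, by 6.7 kcal/mol; both barriers are in electronic energy in the gas phase. Then, set against B3LYP-D3(BJ)/def2-SVP, M06-2X/6-31G(d)//B3LYP-D3(BJ)/def2-SVP raises the barrier, counted from the reactant at its lowest located minimum, by 9.8 kcal/mol; both barriers are in electronic energy in the gas phase.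

The surroundings come last, with two solvents and two continuum models for each. For the first solvent, at B3LYP-D3(BJ)/def2-SVP, in electronic energy, a conductor-like polarizable continuum model of toluene in place of the gas phase raises the barrier, counted from the reactant at its lowest located minimum, by 1.2 kcal/mol. With its second model, at B3LYP-D3(BJ)/def2-SVP, in electronic energy, the SMD (solvation model based on density) continuum model of toluene in place of the gas phase moves the barrier, counted from the reactant at its lowest located minimum, by 0.3 kcal/mol: the two values count as about the same. Turning to the other solvent, at B3LYP-D3(BJ)/def2-SVP, in electronic energy, a conductor-like polarizable continuum model of acetonitrile in place of the gas phase raises the barrier, counted from the reactant at its lowest located minimum, by 2.3 kcal/mol. With its second model, at B3LYP-D3(BJ)/def2-SVP, in electronic energy, the SMD (solvation model based on density) continuum model of acetonitrile in place of the gas phase raises the barrier, counted from the reactant at its lowest located minimum, by 1.5 kcal/mol.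

Where does the step lead? The step shows a 13.3 kcal/mol reaction energy in electronic energy between the minima at the two ends of the path at ωB97M-V/def2-TZVP//B3LYP-D3(BJ)/def2-SVP in the gas phase. The geometry method gives a 3.6 kcal/mol reaction energy in electronic energy between the minima at the two ends of the path at B3LYP-D3(BJ)/def2-SVP in the gas phase.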